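In `[O:3]=[CH2:4].NC[CH2:1][CH:6]=O>>NC[CH2:1][CH2:4][O:3][CH:6]=O`, the labels name the bonds to be made, C4-C1 and C6-O3, and the bond to be broken, C1-C6. A carbon-carbon bond forms, a carbon-oxygen bond forms, a carbon-carbon bond breaks and a carbon-oxygen double bond becomes a single bond: this step and the other members of its class, steps that start from two molecules, taken from a public data set and computed anew, share this pattern of bonds. The sorting looks at the changing bonds and at which of them share an atom, at nothing beyond in the molecules; the members hold up to 10 non-hydrogen atoms. The species `[CH2:4]=[O:3]` is formaldehyde: C4 is its carbon, a methylene end bearing two hydrogens, and O3 is its oxygen. The double bond between them, C4-O3, drops to a single bond. The partner, `NC[CH2:1][CH:6]=O`, is an aldehyde on a three-carbon chain with a primary amine at the other end of the chain. C6 is the aldehyde carbon, bearing one hydrogen and a doubly bonded oxygen. C1 is the methylene carbon bonded to C6, and it bears two hydrogens and the aminomethyl group. The bond C1-C6 ties the aldehyde group to the chain. At the saddle point the reacting atoms C4, C1, C6 and O3 make up a ring of four atoms. In the product, `NC[CH2:1][CH2:4][O:3][CH:6]=O`, a formate ester with a primary amine at the end of its chain, C1 bears C4 where it bore C6, C4 is a methylene carbon bonded to C1 and O3, and O3 links C4 to C6, the formyl carbon. The geometries come from B3LYP-D3(BJ)/def2-SVP; the barriers, electronic energies in the gas phase, count from the separated molecules. From M06-2X/def2-TZVP to ωB97M-V/def2-TZVP this step's barrier goes from 65.4 kcal/mol to 66.2 kcal/mol: by +0.8 kcal/mol. In its class, 73 steps computed alike, the same change comes to +0.9 kcal/mol in the median and to between -0.5 kcal/mol and +1.5 kcal/mol in eight of ten: this step lies inside that span. The class moves by +0.9 kcal/mol in the median, by less than its allowance; on a single step the median may help or not; for a next step of this class computed alike, add the class's median to its barrier at M06-2X/def2-TZVP and allow 1.4 kcal/mol either way for the barrier at ωB97M-V/def2-TZVP: eight of ten or more of the counted steps lay inside. With nothing added this step's barriers at M06-2X/def2-TZVP and at ωB97M-V/def2-TZVP lie 0.8 kcal/mol apart; once the median is added the distance is 0.1 kcal/mol (the sum: 66.3 kcal/mol): within the allowance. This step belongs to the 73 steps counted.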